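`C/[N:4]=[CH:9]/[C:3](C1CCC1)=[C:5](C)[CH3:7]>>C[NH:4]/[CH:9]=[C:3](/C1CCC1)[C:5](C)=[CH2:7]`

`CC(=O)O[C:3](/[CH:9]=[N:4]/C)=[C:5](C)[CH3:7]>>CC(=O)O/[C:3](=[CH:9]/[NH:4]C)[C:5](C)=[CH2:7]`

As drawn, from left to right, either reaction is a [1,5] sigmatropic shift of hydrogen from a methyl group, cis to the imine carbon and facing the lone pair of nitrogen, to the nitrogen of a 1-azadiene, giving a dienamine.

One swap separates the two drawings: C3 carries a cyclobutyl ring in the cyclobutyl member and an acetoxy group in the acetoxy member. Nothing else differs. Each reactant is an imine joined to an alkene: N4 carries a methyl group and is double-bonded to C9, C9 is bonded to C3, C3 is double-bonded to C5, and C5 carries a plain methyl group plus C7, the methyl carbon that holds H7. Note to self, track the chain N4, C9, C3, C5, C7. In both members the H7-N4 bond forms and the H7-C7 bond breaks. Along the chain, C7-C5 rises to a double bond, C5-C3 drops to a single bond, C3-C9 rises to a double bond, and C9-N4 drops to a single bond. The changed group stands on C3, the middle atom of the chain, two bonds from N4 and two from C7. C3 keeps all its neighbours, and both of its chain bonds change. The cyclobutyl group is a saturated four-membered carbon ring, attached through one ring carbon. The acetoxy group is attached through its ester oxygen. Each product is a dienamine: N4 now carries the former H7 and its methyl group, and C7 is a terminal methylene.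

The geometries come from the gas phase for both media; every barrier below is an electronic energy at B3LYP-D3(BJ)/def2-SVP; the two barriers have the same kind of zero: the reactant at its lowest located minimum; which barrier is the lower is said only for gaps over 1.0 kcal/mol.

For the cyclobutyl member the barrier in the gas phase is 23.8 kcal/mol, for the acetoxy member it is 27.1 kcal/mol: the two lie 3.3 kcal/mol apart, and the cyclobutyl member has the lower barrier.

In a conductor-like polarizable continuum model of acetonitrile the barrier is 24.0 kcal/mol for the cyclobutyl member and 27.5 kcal/mol for the acetoxy member; between the two lies a gap of 3.5 kcal/mol, the cyclobutyl member being the lower.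

Between the gas phase and the conductor-like model of acetonitrile the two barriers move by +0.2 kcal/mol (the cyclobutyl member) and +0.4 kcal/mol (the acetoxy member); the acetoxy member's barrier less the cyclobutyl member's makes a gap of +3.3 kcal/mol before the change and of +3.5 kcal/mol after, a move of 0.2 kcal/mol.

Across 163 counted pairs of 135 reactions in this class, 0.5 kcal/mol is the median size of a barrier's move and 0.4 kcal/mol that of a gap's; eight of ten gaps move by 1.0 kcal/mol or less; taken over the 91 pairs whose gap is called in the gas phase: the same order in the conductor-like model of acetonitrile in 85, the other order in none, too close to call in 6; this pair is one of those counted.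

As for a further pair of this class, the gap in the gas phase stands for the gap in the conductor-like model of acetonitrile, give or take 1.0 kcal/mol in eight cases of ten; the barriers themselves move somewhat further: 0.5 kcal/mol in the median against 0.4 kcal/mol, less than twice as far; how true the continuum model is lies outside these numbers.

The gap of this pair moves by 0.2 kcal/mol, which lies within the 1.0 kcal/mol that covers eight cases of ten; the order of the two holds, with the cyclobutyl member the lower in the gas phase as in the conductor-like model of acetonitrile.

How often such an estimate holds was counted on some computed cases of the class; for further cases it may hold less often.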